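Student: Given only `C[N:5]=[N+:4]=[N-:8].CC(C)O[CH:3]=[C:2](C)C>>CC(C)O[C@@H:3]1[N:8]=[N:4][N:5](C)[C:2]1(C)C`, what would you forecast for the barrier and the transition state, and how far off does that forecast come out once the calculation is done?

Tutor: On seeing the structures, the forecaster reasoned that the isopropoxy group on C3 would push electron density onto C2. C2 should then be the nucleophilic carbon of the alkene, and the forecaster mistook N5 for the electron-accepting end of the azide, which is in fact the terminal nitrogen, N8. On that mistaken premise, the pairing should bring N5-C2 on more strongly than N8-C3 at the transition state. The forecaster also reasoned that the two methyl groups on C2 would hinder the approach of N5. That hindrance should keep N5-C2 from getting very short. The alkoxy group on C3 would by itself prefer the other regiochemistry. So the forecaster expected a moderate imbalance, with N5-C2 clearly shorter than N8-C3. Both lengths should stay well beyond those of normal single bonds, and the transition state should count as central.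

The barrier came next. The forecaster judged alkyl azides to be sluggish dipoles. The two methyl groups on C2 should add a further cost, and the alkoxy group should lower the orbital gap in a regiochemistry that would use it poorly. The forecaster guessed a figure for the barrier above the complex from these points.

Now let us go through the molecules themselves, one thing at a time. The step drawn here, read from left to right, is a 1,3-dipolar cycloaddition of an azide to an alkene. Partner A is `C[N:5]=[N+:4]=[N-:8]`, which bears N4, N5 and N8, and partner B is `C[C:2](C)=[CH:3]OC(C)C`, which bears C2 and C3. In partner A, N5 carries the methyl group, N4 stands in the middle of the chain and N8 is its free end. In partner B, C3 carries one hydrogen and the isopropoxy oxygen, and C2 carries two methyl groups. Reading the product, N5-C2 forms and N8-C3 forms, so a ring of five atoms closes through C2, C3, N8, N4 and N5. In that ring, C2-C3 drops to a single bond and N5-N4 drops to a single bond.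

The natural question to start with is how long the two new bonds are at the saddle point. The optimised structure has an N5-C2 distance of 2.19 Å at the transition state. The forecast of 2.18 Å for N5-C2 came out 0.01 Å too short, which counts as a hit. Across the ring, the other new bond shows an N8-C3 distance of 2.15 Å. The forecast of 2.42 Å for N8-C3 came out 0.27 Å too long. For scale, the calculation has an N5-C2 distance of 1.47 Å at the product end of the path and an N8-C3 distance of 1.48 Å.

How much bonding is present at the saddle point? Bond orders can answer that, and bond orders are Wiberg bond orders in the IAO basis, at B3LYP-D3(BJ)/def2-SVP. The two new bonds show N5-C2 with a bond order of 0.29 at the transition state and N8-C3 with a bond order of 0.35. The forecast that N5-C2 would be further formed than N8-C3 does not hold. The bonds already present in the partners carry C2-C3 with a bond order of 1.44, N5-N4 with a bond order of 1.43 and N4-N8 with a bond order of 2.04. Along the way to the ring, N5-C2 has covered 31% of the way to its product bond order, and N8-C3 has covered 36% of the way to its product bond order. The two forming bonds have made 34% of their change in bond order on average. The blind forecast that the transition state would be central does not hold: this is an early transition state.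

What about the orbitals of the two partners before they meet? The calculation places the HOMO of partner B at -5.6 eV at B3LYP-D3(BJ)/def2-SVP and the LUMO of partner A at -0.8 eV at B3LYP-D3(BJ)/def2-SVP. The gap from the HOMO of partner B to the LUMO of partner A at B3LYP-D3(BJ)/def2-SVP, 4.9 eV, is smaller than the gap from the HOMO of partner A to the LUMO of partner B at B3LYP-D3(BJ)/def2-SVP, 8.0 eV.

Then there is the cost of reaching the saddle point. One convention comes in here: energies are given in electronic energy at ωB97M-V/def2-TZVP//B3LYP-D3(BJ)/def2-SVP in the gas phase and a barrier is counted from the complex of the two partners, unless something else is named. Each partner has to be bent into its saddle-point shape, and the two bent partners then interact. The 23.6 kcal/mol of electronic energy to distort partner A, the 10.3 kcal/mol of electronic energy to distort partner B and the electronic interaction energy of -18.3 kcal/mol between them add up to the barrier of 15.6 kcal/mol in electronic energy above the separated molecules at B3LYP-D3(BJ)/def2-SVP in the gas phase. The electronic distortion energy of partner B at B3LYP-D3(BJ)/def2-SVP in the gas phase, 10.3 kcal/mol, is smaller than that of partner A, 23.6 kcal/mol.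

Now the whole path. The path has a single stage, and it carries a reaction energy of -26.0 kcal/mol between the minima at the two ends of the path, in electronic energy at ωB97M-V/def2-TZVP//B3LYP-D3(BJ)/def2-SVP in the gas phase. For the step itself, the calculation arrives at a 28.0 kcal/mol barrier above the complex of the two partners, in electronic energy at ωB97M-V/def2-TZVP//B3LYP-D3(BJ)/def2-SVP in the gas phase. The blind forecast of 21.0 kcal/mol for the barrier in electronic energy above the complex of the two partners at ωB97M-V/def2-TZVP//B3LYP-D3(BJ)/def2-SVP in the gas phase came out 7.0 kcal/mol too low.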